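What bonds does the step `c1ccc([N+:9](=[CH2:4])[O-:8])cc1.C1[CH:3]=[CH:2]1>>c1ccc([N:9]2[CH2:4][C@@H:3]3C[C@@H:2]3[O:8]2)cc1` change, and how high is its barrier?

Two bonds have to be made, C4-C3 and O8-C2, and two drawn double bonds have to become single: C4-N9 drops to a single bond and C3-C2 drops to a single bond. Nothing has to be broken outright, and the product holds every atom of the two reactants.

One reactant, `[CH2:4]=[N+:9]([O-:8])c1ccccc1`, is a nitrone. Its methylene carbon C4 is double-bonded to N9, N9 carries the phenyl group and a formal positive charge, and O8 is bonded to N9 alone and carries a formal negative charge. That gives a chain of three atoms, C4, N9 and O8, whose two ends, C4 and O8, are the atoms that take up the new bonds.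

The other reactant, `[CH:2]1=[CH:3]C1`, is cyclopropene: a three-membered ring of carbons in which C3 and C2 share the double bond, and the third ring carbon is a methylene group. As drawn, C3 and C2 are equivalent, so either pairing of the chain ends with these carbons gives the same connectivity. With the labels of the reaction, C4 is joined to C3 and O8 to C2.

This closes a new ring in the product, `c1ccc([N:9]2[CH2:4][C@@H:3]3C[C@@H:2]3[O:8]2)cc1`. Counting round it gives N9, C4, C3, C2 and O8, five atoms, with O8 still bonded to N9. This five-membered ring shares the bond between C3 and C2 with the three-membered ring, so the product is bicyclic. N9 keeps the phenyl group, the formal charges are gone, and C3 and C2 each bear one hydrogen.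

At the saddle point of this step the reacting atoms C4, C3, C2, O8 and N9 form a ring of five atoms, and its shape is endo.

Each number in a solvent rests on single points at the gas-phase geometries, in electronic energy at B3LYP-D3(BJ)/def2-SVP, and is set against the gas phase; the barrier is counted from the complex of the two partners; up to 0.5 kcal/mol counts as about the same. The calculation finds a barrier of 4.1 kcal/mol in the gas phase for this step. For acetonitrile, the conductor-like model raises the barrier by 0.9 kcal/mol; SMD raises it by 0.7 kcal/mol. For toluene, the conductor-like model raises the barrier by 0.5 kcal/mol; SMD raises it by 0.5 kcal/mol: both count as about the same as in the gas phase. In the conductor-like model the barrier comes out about the same in acetonitrile and in toluene: 0.4 kcal/mol apart. Charges are IAO charges. The labelled atoms are the chain C4, N9 and O8 of the nitrone and the ring carbons C3 and C2 of cyclopropene; at them C4-C3 and O8-C2 form, and C4-N9 and C3-C2 drop to a single bond. At the transition state the labelled atoms bear 0.14 e less charge, signs aside, than at the reactant end of the path. Of every 100 steps computed alike whose labelled atoms bear over 0.10 e less charge, signs aside, at the transition state, acetonitrile in the conductor-like model lowers the barrier in 31, leaves it about the same in 36 and raises it in 33: this step is one of the 33 with the higher barrier; in SMD acetonitrile raises this step's barrier.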